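I begin with the drawing: `n1(C)c(c(C#N)nc1)/N=C/c1cc(O)c(c(OC[CH:2]=[CH2:5])[c:9]1)O>>[c:9]12c(c(c(O)cc1/C=N/c1c(C#N)ncn1C)O)OC[CH:2][CH2:5]2`. C9 carries the radical and bears no hydrogen. One ring neighbour of C9 bears the allyloxy group. The other bears the carbon of the imine link. The benzene ring also holds two hydroxyl groups. The imine nitrogen is joined to an imidazole ring with a methyl group and a cyano group. C2 and C5 are the alkene carbons of the allyl group. C2 is joined to the methylene next to the ether oxygen, and C5 is the terminal methylene.

In kind, the step is a six-membered ring closure by an aryl radical on an allyl group.

I write down the changes. C5-C9 forms. C5-C2 falls to a single bond. In the product, C2 carries the radical and belongs to the new ring.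

Now I need the geometry. How long is C5-C9 in the transition state? What about C5-C2 there? I set the pictures side by side. The reactant shows C5-C2 at 1.32 Å at the path's reactant end. The transition state shows C5-C9 of length 2.38 Å in the transition state, beside C5-C2 measuring 1.34 Å at the saddle. The product shows a C5-C9 length of 1.52 Å at the product end, beside C5-C2 at 1.48 Å in the path's last minimum.

I turn to the energy. For the numbers that come next, gas-phase electronic energy is meant, counted from the minimum at the start of the path. The source of geometries and energies is a neural network potential named OrbMol v2. How high is the barrier? This step has a 5.0 kcal/mol barrier. Where does the step land? The calculation shows a -39.3 kcal/mol reaction energy between the path's two minima. The path was followed from one initial conformer. The potential approximates ωB97M-V with def2-TZVPD.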